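Where on its path does the saddle point of the step `COc1ccccc1[C:1]([O:3][CH2:4][C:7]#[CH:2])=[CH2:9]>>COc1ccccc1[C:1](=[O:3])[CH2:9][CH:2]=[C:7]=[CH2:4]` lie, and where does that place the step among the others of its class?

The drawn reactant shows which groups sit at the reacting atoms. C1 bears a benzene ring with a methoxy group on the ring carbon next to the point of attachment, so this is an ortho-methoxyphenyl group. C1 also carries O3 and a double bond to C9, and C9 is a methylene end with two hydrogens. O3 links C1 to C4, a methylene carbon, and C4 is joined to C7. C7 and C2 are the two carbons of a triple bond, and C2 is its open end, with one hydrogen. C9, C4, C7 and C2 carry nothing beyond those hydrogens, and the aryl group on C1 is the one substituent on the chain of reacting atoms. The reactant is therefore an enol ether with a propargyl group on its oxygen. The product is an aryl ketone. C1 keeps the same aryl group and now holds O3 as its carbonyl oxygen. C9 is a methylene group between C1 and C2. C2, C7 and C4 make up the allene, with C7 at its centre, one hydrogen on C2 and a methylene end at C4.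

As drawn, from left to right, this step is a propargyl Claisen-type [3,3]-sigmatropic rearrangement to an allene.

The chain of reacting atoms runs C9, C1, O3, C4, C7, C2, and its two ends are unbonded in the reactant. C9-C2 forms, the one new bond of the step. O3-C4 breaks, the one bond lost. Four further bonds change order. C1-O3 rises to a double bond, and C9-C1 drops to a single bond. C4-C7 rises to a double bond, and C7-C2 drops from a triple bond to a double bond. The aryl group and its methoxy group keep all their bonds. At the saddle point the reacting atoms form a ring of six atoms. The two bonds to follow along the path are C9-C2 and O3-C4.

Counted from the minimum at the reactant end of the path, the energies are electronic, at B3LYP-D3(BJ)/def2-SVP in the gas phase; how far a bond has come is measured by the share made of its change in Wiberg bond order from end to end of the path. 21.4 kcal/mol is the barrier, -30.5 kcal/mol the reaction energy. At the saddle point C9-C2 measures 2.06 Å (bond order 0.42) and O3-C4 measures 1.65 Å (bond order 0.66). 36%: so far, on the mean, the two forming and breaking bonds have come at the saddle point; over 150 steps of the class, computed alike, the median is 39%, and the middle eight tenths run from 32% to 40%: this step lies inside that span. Up to a reaction energy of -23.1 kcal/mol, their median, these steps make up the more downhill half, with saddle points at a median of 37%; the other half at 40%: in this class the bonds have come less far at the saddle points of the more downhill steps; this step is of the more downhill half. Beside two other classes computed alike, from the most downhill on, each with its median reaction energy and the median of how far the bonds have come at its saddle points: a 1,3-dipolar cycloaddition of a nitrile imine to a carbonyl group, 62 steps: -43.1 kcal/mol, 26%; this step's class, 150 steps: -23.1 kcal/mol, 39%; a four-centre beta-elimination of a 2-substituted ethylsilane, 89 steps: -6.9 kcal/mol, 54%. On a next step of this step's class allow for 7 points to either side of the class's median: eight of ten or more of its steps lie within that; less far the more downhill that next step is.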